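Which bonds have to break, and between which labelled atoms, in the step `CC(C)c1cccc(-[c:3]2[n:7][s:5][c:2](=O)[o:4]2)c1>>CC(C)c1cccc([C:3]#[N+:7][S-:5])c1.O=[C:2]=[O:4]`?

The step drawn here, read from left to right, is a loss of carbon dioxide from a 1,3,4-oxathiazol-2-one to a nitrile sulfide.

Two bonds have to break, C3-O4 and S5-C2, and no pair of atoms that is apart on the left side becomes bonded on the right. The reactant is one neutral molecule built on a five-membered ring, whose atoms run C3, N7, S5, C2, O4 and back to C3. C3 is the ring carbon that carries the aryl substituent, a benzene ring with an isopropyl group in the meta position to the bond to C3. C2 is the ring carbon that carries the exocyclic oxygen as a carbonyl group, and it has S5 and O4 as its ring neighbours. Breaking C3-O4 and S5-C2 opens the ring at two places and divides it into two fragments. One fragment holds C3, N7 and S5; the other holds C2, O4 and the exocyclic oxygen. The right side has two molecules. One is the nitrile sulfide, an open chain in which the aryl-bearing C3 is joined by a triple bond to N7, and N7 by a single bond to S5. N7 bears a formal positive charge and S5 a formal negative charge, and S5 is a terminal atom with one bonded neighbour. The other molecule is carbon dioxide, with C2 at its centre. C2-O4 rises to a double bond, the partner of the double bond from C2 to the former carbonyl oxygen.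

Electronic energies in the gas phase are used throughout; the geometries come from B3LYP-D3(BJ)/def2-SVP and stay the same at both levels; each reaction energy is taken between the separate, relaxed molecules of the two sides. This step's reaction energy is 17.0 kcal/mol at M06-2X/def2-TZVP and 21.8 kcal/mol at ωB97M-V/def2-TZVP: a shift of +4.8 kcal/mol. For this class (261 counted steps), the shift has its median at +4.7 kcal/mol; +4.4 kcal/mol to +5.0 kcal/mol holds eight of ten; this step is among those counted and lies inside that span. For a further step in this class, the reaction energy at ωB97M-V/def2-TZVP is estimated as the one at M06-2X/def2-TZVP plus 4.7 kcal/mol; the margin is 0.3 kcal/mol (how far the span above reaches from its median); it is the shift's spread that the margin measures: how near either level comes to the true value is another matter. This step by the rule: 17.0 kcal/mol plus 4.7 kcal/mol comes to 21.7 kcal/mol, against 21.8 kcal/mol at ωB97M-V/def2-TZVP; the difference, 0.1 kcal/mol, is inside the margin.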